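The reaction is `O=[C:3]([CH3:2])[CH2:1]CO>>[CH4:2].O=[C:3]=[CH:1]CO`. How high is the barrier above the reactant, and which of the two bonds to H1, C1-H1 or C2-H1, is further along at the transition state? The answer is wanted in the following convention. The saddle point and the energies at ωB97X-D3/def2-TZVP are those of the data set of Grambow, Pattanaik and Green: electronic energies in the gas phase, each side as the set optimised it, the molecules of a side together as one complex. The set checked that the motion of the imaginary mode fits the bonds that change and reports no path followed down from the saddle point. Bond orders (Wiberg, IAO basis) and IAO charges are ours, at B3LYP-D3(BJ)/def2-SVP on the set's geometries, as is any energy named at that level.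

I read the structures. The reactant is a methyl ketone. C3 is the carbonyl carbon, C2 is its methyl group, and C1 is the neighbouring carbon that bears H1 and the hydroxymethyl group. On the product side I see methane and a ketene. So C2-C3 breaks, C1-H1 breaks, and C2-H1 forms. C3-C1 rises to a double bond.

What kind of transition state is this? H1, C1, C3 and C2 are the reacting atoms, and they form a ring of four atoms.

How high is the climb? The calculation finds a barrier of 92.0 kcal/mol above the reactant. What does the step cost overall? I note a reaction energy of 27.4 kcal/mol. The way back then has a 64.6 kcal/mol reverse barrier above the products' complex.

Where does H1 sit between its two carbons? The optimised saddle point has lengths of 1.41 Å for C2-H1 and 1.67 Å for C1-H1 and 1.78 Å for C2-C3 at the transition state. How far has each bond to H1 changed in bond order? On the shares: C1-H1 has made 77% of its change in bond order, and C2-H1 has made 29% of its change in bond order. And the carbon-carbon bond that breaks? Here C2-C3 has made 43% of its change in bond order.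

Answer: a barrier of 92.0 kcal/mol above the reactant at ωB97X-D3/def2-TZVP; C1-H1 further along than C2-H1 at the transition state.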